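`C#[C:8][CH2:7][N:9]=[C:1]=O`

C1-C8 forms and C7-C8 breaks, and you read both off `C#[C:8][CH2:7][N:9]=[C:1]=O>>C#[C:8][C:1](=O)[N:9]=[CH2:7]`. Steps of two public data sets, computed anew, with the same pattern of forming, breaking and order-changing bonds between the same elements make up its class.

What are you looking at on the left? The reactant `C#[C:8][CH2:7][N:9]=[C:1]=O` is an isocyanate: N9 is double-bonded to C1, and C1 is double-bonded to the oxygen. C7 is a methylene carbon with two hydrogens, joined to N9 on one side and to C8 on the other. C8 is the inner carbon of a terminal alkyne, and it carries the triple bond to the end carbon with its hydrogen. Where do C1 and C8 stand at the start? They have no bond to each other, and N9 and C7 lie between them along the chain. C1 has two neighbours, N9 and the oxygen.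

How many bonds change? Four: one forms, one breaks, and two change order. C7-C8 breaks and C1-C8 forms, in the same step, and the ethynyl group passes from C7 to C1 with its triple bond intact as drawn. C7-N9 rises to a double bond. N9-C1 drops to a single bond. The oxygen keeps its double bond to C1, and no hydrogen changes place. What shape do the reacting atoms take on the way? At the saddle point they form a ring of four atoms: C1, N9, C7 and C8. What is new in the product `C#[C:8][C:1](=O)[N:9]=[CH2:7]`? C1 is now a carbonyl carbon bearing the ethynyl group and N9, and C7 is a methylene end double-bonded to N9.

On geometries from B3LYP-D3(BJ)/def2-SVP throughout: electronic energies in the gas phase, with barriers from the minimum at the reactant end of the path. -0.6 kcal/mol: by so much this step's barrier moves from B3LYP/def2-SVP, 81.1 kcal/mol, to B3LYP-D3(BJ)/def2-SVP, 80.5 kcal/mol. In its class, 135 steps computed alike, the same change comes to -0.6 kcal/mol in the median and to between -1.4 kcal/mol and +0.3 kcal/mol in eight of ten: this step lies inside that span. What to allow for on a next step of this class computed alike: 0.9 kcal/mol around the barrier at B3LYP/def2-SVP with the class's median added, as in eight of ten or more of these steps. For this step too the sum came within the allowance: 80.5 kcal/mol, 0.0 kcal/mol from its barrier at B3LYP-D3(BJ)/def2-SVP; taken as it is, the barrier at B3LYP/def2-SVP misses that at B3LYP-D3(BJ)/def2-SVP by 0.6 kcal/mol; this step is itself among the 135 steps counted.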